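At the reactant end of the path every bond still stands as drawn: `CCS[C@H]1C[C@H:1]2[CH:6]=[CH:5][C@@H:7]1[C:4](=O)[O:3]2>>O=[C:4]=[O:3].CCS[C@H]1C[CH:1]=[CH:6][CH:5]=[CH:7]1`. The step drawn here, read from left to right, is a retro-Diels-Alder loss of carbon dioxide from the bicyclic adduct of a 2-pyrone and an alkene.

Take the adduct atom by atom. Its two bridgehead carbons are C1 and C7, and three bridges of two atoms each join them. Any two of these bridges close a six-membered ring. One bridge is the carbon-carbon double bond between C5 and C6, with C6 bonded to C1 and C5 bonded to C7; C5 and C6 each carry one hydrogen and no other group. The second bridge is the ester link: C4 is the carbonyl carbon, bonded to C7 and to the ring oxygen O3, and O3 is bonded to C1. C4 carries no hydrogen. The third bridge is a saturated pair of unlabelled carbons: a methylene bonded to C1, and a ring carbon bonded to C7 that carries one hydrogen and an ethylthio group.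

So C1 carries O3, C6, the methylene and a hydrogen, while C7 carries C4, C5, the sulfur-bearing carbon and a hydrogen. The sulfur-bearing carbon is a direct neighbour of C7, and the methylene stands between it and C1.

Two bonds break in this step: C7-C4, between two carbons, and C1-O3, between carbon and the ring oxygen. Both tie the ester bridge to the rest of the molecule, and that bridge leaves as one unit. C4 keeps its carbonyl oxygen and O3, and O3-C4 rises to a double bond, which gives carbon dioxide. In the part that stays, C7-C5 rises to a double bond, C6-C1 rises to a double bond, and C5-C6 drops to a single bond. What stays is a six-membered carbon ring with two double bonds. C5-C6 joins those two double bonds. The methylene and the sulfur-bearing carbon keep their substituents and stay bonded to C1 and C7 respectively. One molecule goes in and two come out.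

How far have the two breaking bonds come at the saddle point of this step?

Counted from the minimum at the reactant end of the path, the energies are electronic, at B3LYP-D3(BJ)/def2-SVP in the gas phase; how far a bond has come is measured by the share made of its change in Wiberg bond order from end to end of the path. This step's barrier is 29.0 kcal/mol and its reaction energy -12.8 kcal/mol. At the saddle point C7-C4 measures 1.77 Å (bond order 0.61) and C1-O3 measures 2.17 Å (bond order 0.28). 52%: so far, on the mean, the two breaking bonds have come at the saddle point; over 246 steps of the class, computed alike, the median is 54%, and the middle eight tenths run from 53% to 55%: this step lies at the lower edge of that span, within a point of its end. Cut in two at their median reaction energy, -9.5 kcal/mol, these steps stand so: the more downhill half has its saddle points at a median of 54%, the other half at 54%: within a point of each other: in this class the two halves do not part; this step is of the more downhill half. Its class beside two others computed alike, in the order of their median reaction energies; each gives that median and the median of how far the bonds have come at the saddle points: 163 steps of the kind a 1,3-dipolar cycloaddition of a nitrile imine to an alkyne: -107.9 kcal/mol, 15%; this step's own class, 246 steps: -9.5 kcal/mol, 54%; 38 steps of the kind a [2,3] rearrangement of an allyl sulfinate to an allyl sulfone: +3.2 kcal/mol, 46%. Of every 100 steps of this step's class 0 have the bond in C7-C4's place further along at the saddle point, 100 the one in C1-O3's place, and in 0 the two are level or no call can be made; in this step C1-O3 is the further along. Within one point of the median of this step's class: there lie eight of ten or more of its steps, and so much a next step of the class has to allow for. B3LYP-D3(BJ)/def2-SVP puts this step's barrier too low: on the same geometries ωB97M-V/def2-TZVP gives 36.1 kcal/mol. At ωB97M-V/def2-TZVP the median reaction energy for this step's class would be about -6 kcal/mol in place of -9.5 kcal/mol. At ωB97M-V/def2-TZVP the median reaction energy for the [2,3] rearrangement of an allyl sulfinate to an allyl sulfone would be about -11 kcal/mol in place of +3.2 kcal/mol, so over half of the steps counted for it are downhill, not uphill.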